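`C=[C:7](/[C:2](C)=[CH:1]\C)[CH:4](N)[NH2:5]`

I start with the ring. Six atoms carry everything that happens: C1, C2, C7, C4, N5 and H5. I trace them in the reactant, `C=[C:7](/[C:2](C)=[CH:1]\C)[CH:4](N)[NH2:5]`. C1 is double-bonded to C2. C2 is single-bonded to C7. C7 holds C4, the carbon with the two amino groups. C4 holds N5, and N5 holds H5. The open gap in the ring lies between H5 and C1.

Now the products: `[H]/[N:5]=[CH:4]\N` and `C=[C:7]=[C:2](C)[CH2:1]C`. I read off the changes one by one. C1-H5 forms. N5-H5 breaks. C4-C7 breaks, and that cut splits the molecule into two fragments. C4-N5 rises to a double bond. C7-C2 rises to a double bond, and C7 keeps its methylene double bond, so C7 ends as the middle carbon of a cumulated pair. C2-C1 drops to a single bond.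

My questions are these. Where on the path does the transition state lie? Is the hydrogen still on nitrogen there, or already on carbon? How high is the barrier? Does the path run in one piece?

Before any number I fix the conventions. For what I read off the bonds, bond orders are Wiberg bond orders in the IAO basis and charges are IAO charges. For the energies, barriers are counted from the minimum at the reactant end of the path; unless something else is named they are given in electronic energy, in the gas phase, at B3LYP-D3(BJ)/def2-SVP.

I walk from the reactant end. The place to stop is the top, so I ask where it is: the transition state comes at 54% of the stretch of the path in which the bonds change. At that spot I look at H5 between its two partners and at the gap between C4 and C7: at 54% of the stretch of the path in which the bonds change the electronic energy at B3LYP-D3(BJ)/def2-SVP in the gas phase is 55.0 kcal/mol above the minimum at the reactant end of the path, with C1-H5 at 1.35 Å (bond order 0.46), N5-H5 at 1.34 Å (0.43), C4-C7 at 2.14 Å (0.38).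

Next, the hydrogen question. On the two bonds to H5 the calculation says that N5-H5 and C1-H5 are about equally far along at the transition state. On the position of the top as a whole, judged by how far the bond changes have come, the transition state is central.

Now the height. The path's own top corresponds to a barrier in electronic energy above the minimum at the reactant end of the path at B3LYP-D3(BJ)/def2-SVP in the gas phase that comes to 55.0 kcal/mol. A single-point energy on the same geometry yields a barrier in electronic energy above the minimum at the reactant end of the path at ωB97M-V/def2-TZVP//B3LYP-D3(BJ)/def2-SVP in the gas phase that comes to 61.8 kcal/mol.

Then the form of the path. I ask whether anything interrupts the way across, and the computed profile replies that the path runs in one stage.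

I go on to the product end. There I want to see where H5 has settled, what remains between it and N5, and how wide the two fragments stand apart across C4 and C7. In the computed path, at 99% of the stretch of the path in which the bonds change the electronic energy at B3LYP-D3(BJ)/def2-SVP in the gas phase is 34.3 kcal/mol above the minimum at the reactant end of the path, with C1-H5 at 1.11 Å (bond order 0.87), N5-H5 at 1.91 Å (0.05), C4-C7 at 2.51 Å (0.05).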